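`CC(C)[c:9]1[n:5][n:8](C2CC2)[c:3](=O)[o:6]1`

An isopropyl group sits on C9, a cyclopropyl group on N8 and a carbonyl oxygen on C3. The ring is five-membered: O6 joins C3 to C9, and N5 joins C9 to N8. With its labels, the step is drawn as `CC(C)[c:9]1[n:5][n:8](C2CC2)[c:3](=O)[o:6]1>>CC(C)[C:9]#[N+:5][N-:8]C1CC1.O=[C:3]=[O:6]`. As drawn, from left to right, this step is a loss of carbon dioxide from a 1,3,4-oxadiazol-2(3H)-one to a nitrile imine. Two ring bonds break, C9-O6 and N8-C3. C3 and O6 leave in carbon dioxide, while C9, N5 and N8 form the chain of the nitrile imine, drawn with a triple bond C9-N5.

The forecaster argued that losing the ring and generating a high-energy dipole should make the step clearly uphill in electronic energy. The transition state should then lie late. The forecaster reasoned that the isopropyl group on C9 could stabilise developing positive character as the triple bond formed. The forecaster judged N8-C3 to be a stiffer amide-like bond. That bond would also be the last link given up, since the reverse addition should start with attack of that nitrogen on the carbon of carbon dioxide. C9-O6 should therefore break ahead of N8-C3, and the path should run through a single transition state with no intermediate. The forecaster thought that expelling carbon dioxide from such a ring should need forcing thermal conditions.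

Unless something else is named, an energy here is an electronic energy at B3LYP-D3(BJ)/def2-SVP in the gas phase and a barrier is counted from the minimum at the reactant end of the path. Bond orders are Wiberg bond orders in the IAO basis. The bonds to watch are C9-O6 and N8-C3: once 1% of the stretch of the path in which the bonds change lies behind, the electronic energy at B3LYP-D3(BJ)/def2-SVP in the gas phase has come to 7.7 kcal/mol above the minimum at the reactant end of the path; C9-O6 measures 1.47 Å (bond order 0.98), N8-C3 measures 1.38 Å (1.12).

Where does the transition state lie? The transition state lies at 54% of the stretch of the path in which the bonds change. The blind forecast that the transition state would be late holds: the two breaking bonds have made 71% of their change in bond order at the transition state, on average: by that measure (under 40% early, over 60% late) it is late; where it lies on the way, in per cent of the stretch, is another measure.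

Do the two bonds change together or one after the other? C9-O6 reaches half of its change at 25% of the stretch of the path in which the bonds change, and N8-C3 reaches half of its change at 54% of that stretch. The blind forecast that C9-O6 would change before N8-C3 along the path holds: along the path N8-C3 lags behind C9-O6.

As to the shape of the profile, the forecast that the path would run in one stage holds: the path runs in one stage. The climb to the transition state comes out as a 59.8 kcal/mol barrier at ωB97M-V/def2-TZVP//B3LYP-D3(BJ)/def2-SVP in the gas phase, in electronic energy, above the minimum at the reactant end of the path. The geometry's own level gives a 54.0 kcal/mol barrier at B3LYP-D3(BJ)/def2-SVP in the gas phase, in electronic energy, above the minimum at the reactant end of the path. The blind forecast of 37.0 kcal/mol for the barrier in electronic energy above the minimum at the reactant end of the path at B3LYP-D3(BJ)/def2-SVP in the gas phase proved 17.0 kcal/mol too low.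

Past the transition state, attention returns to C9-O6 and N8-C3: once 99% of the stretch of the path in which the bonds change lies behind, the electronic energy at B3LYP-D3(BJ)/def2-SVP in the gas phase has come to 48.7 kcal/mol above the minimum at the reactant end of the path; C9-O6 measures 3.02 Å (bond order 0.01), N8-C3 measures 2.25 Å (0.13). At 99% of that stretch the path is not yet at its end: the energy there lies 7.4 kcal/mol above the minimum at the product end of the path. The calculation gives a 41.3 kcal/mol reaction energy at B3LYP-D3(BJ)/def2-SVP in the gas phase, in electronic energy, between the minima at the two ends of the path.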